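Start with the drawing, `O[C@@H:1]1[C:7](=[O:3])O[CH2:2]1>>O[C@@H:1]1[O:3][C@@:7]12O[CH2:2]2`: C1 carries a hydroxyl group and one hydrogen and stands right next to the carbonyl carbon C7, and C2 is a methylene group bonded to the ring oxygen. A carbon-carbon bond forms, a carbon-oxygen bond forms, a carbon-carbon bond breaks and a carbon-oxygen double bond becomes a single bond: this step and the other members of its class, steps that start from one molecule, taken from two public data sets and computed anew, share this pattern of bonds. The class takes in which changing bonds share an atom and leaves out all else in a structure; in size the members go up to 10 non-hydrogen atoms.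

The starting material, `[O:3]=[C:7]1O[CH2:2][C@@H:1]1O`, is a four-membered lactone. Its ring is made up of C1, C7, the ring oxygen and C2, with O3 as the carbonyl oxygen on C7 and the ring oxygen as the ester oxygen between C7 and C2. Four bonds are involved in the step. The C1-C2 bond breaks, a new C2-C7 bond forms, a new C1-O3 bond forms, and C7-O3 drops to a single bond. In the calculation, C1, C2, C7 and O3 form a ring of four atoms at the saddle point. What is new in the product, `O[C@@H:1]1[O:3][C@:7]12[CH2:2]O2`, is a pair of three-membered rings, each with one oxygen, that share C7 as a spiro centre: one holds C7, C2 and the ring oxygen, the other C7, C1 and O3. C7 now bears four single bonds, to C1, C2, O3 and the ring oxygen, and C1 bears O3 beside its hydroxyl group and hydrogen.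

Electronic energies in the gas phase, barriers from the minimum at the reactant end of the path; both levels on geometries from B3LYP-D3(BJ)/def2-SVP. Between B3LYP/def2-SVP and B3LYP-D3(BJ)/def2-SVP this step's barrier moves by +0.2 kcal/mol: from 82.3 kcal/mol to 82.5 kcal/mol. In its class, 119 steps computed alike, the same change comes to -0.1 kcal/mol in the median and to between -1.0 kcal/mol and +0.4 kcal/mol in eight of ten: this step lies inside that span. A small median move, -0.1 kcal/mol: the allowance is what to mind; for a next step of this class computed alike, add the class's median to its barrier at B3LYP/def2-SVP and allow 0.9 kcal/mol either way for the barrier at B3LYP-D3(BJ)/def2-SVP: it held in eight of ten or more of these steps. Taken as it is, this step's barrier at B3LYP/def2-SVP misses the one at B3LYP-D3(BJ)/def2-SVP by 0.2 kcal/mol; adding the median gives 82.2 kcal/mol and leaves 0.3 kcal/mol: within the allowance; for this one step adding the median widens the miss. This step belongs to the 119 steps counted.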